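`[CH2:7]=[CH:5][CH2:4][O:2][CH:3]=[CH2:1]`

C1-C7 is the bond to make and O2-C4 is the bond to break. The labelled step is `[CH2:7]=[CH:5][CH2:4][O:2][CH:3]=[CH2:1]>>[CH2:7]([CH:5]=[CH2:4])[CH2:1][CH:3]=[O:2]`.

The reactant `[CH2:7]=[CH:5][CH2:4][O:2][CH:3]=[CH2:1]` is a small open-chain ether, with no ring and no branch. O2 holds two carbon arms. One arm is C3 and C1, joined by a double bond, with C3 attached to O2 and C1 as a free methylene end. The other arm runs from O2 through the saturated methylene C4 to C5, and C5 is double-bonded to C7, a second methylene end. Read along the chain, the atoms are C1, C3, O2, C4, C5, C7, so six heavy atoms make up the whole molecule and its two ends are C1 and C7.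

Every carbon here carries hydrogen and nothing else: two on C1, one on C3, two on C4, one on C5, two on C7. There is no substituent to track on or next to any reacting atom, and this is the bare skeleton.

The remaining bonds shift in the same step. C3-O2 rises to a double bond, and so does C4-C5. C1-C3 drops to a single bond, and so does C5-C7. At the transition state the reacting atoms form a ring of six atoms, in the boat shape.

The product `[CH2:4]=[CH:5][CH2:7][CH2:1][CH:3]=[O:2]` is an unbranched aldehyde, five carbons long, with a carbon-carbon double bond at the far end of the chain. O2 is now the carbonyl oxygen on C3, and C3 keeps its one hydrogen as the aldehyde carbon. C1 keeps its two hydrogens and is the methylene next to the carbonyl. C7 is a methylene too, now sitting between C1 and C5. C5 and C4 make up the terminal alkene, with C4 as the new methylene end.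

As drawn, this reaction is a Claisen-type [3,3]-sigmatropic rearrangement of an allyl vinyl or allyl aryl ether, sulfide or amine; a card of that class is counted over 45 such reactions that we have computed ourselves, each with a path that joins its two ends; all of them are computed here along the path that passes through a boat-shaped saddle point, and start from an allyl vinyl ether with at most one group, at position 2. At ωB97M-V/def2-TZVP//B3LYP-D3(BJ)/def2-SVP in the gas phase, all energies are electronic; a barrier counts from the minimum at the reactant end of the path. Eight of ten barriers of the card lie between 26.7 kcal/mol and 35.8 kcal/mol; the median is 33.2 kcal/mol. How far such an estimate carries, the members show: left out in turn and given the median of the others, they are missed by 2.0 kcal/mol on the mean; for 62% of them the estimate lies within two kcal/mol. For this reaction the estimate, the median of the other members, is 33.1 kcal/mol. The barrier from the calculation itself is 37.3 kcal/mol. This barrier lies over the upper end of the span in which eight of ten of the card's barriers lie. At 4.2 kcal/mol too low, the estimate's miss is larger than the card's mean error of 2.0 kcal/mol. At the saddle point, C1-C7: between 2.39 Å and 2.53 Å in eight of ten of the card's reactions, 2.40 Å by the card's estimate, 2.41 Å in the calculation; O2-C4: between 1.92 Å and 1.97 Å in eight of ten of the card's reactions, 1.94 Å by the card's estimate, 1.98 Å in the calculation. The saddle point is central, judged by how far the bond changes have come.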